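The bonds I have to make and break sit in `c1(c(C(OCO/N=[N+](\[O-:4])NC(C)C)=O)cccc1)[O-].[CH3:7][Br:9]>>C(=O)(c1c(cccc1)[O-])OCO/N=[N+](\[O:4][CH3:7])NC(C)C.[Br-:9]`: O4-C7 and C7-Br9. O4-C7 forms. C7-Br9 breaks. O4 carries a formal negative charge in the substrate, and C7 is the methyl carbon of the bromomethane. In the products O4 bears the methyl group and Br9 is bromide.

As drawn, the step is a halide displacement at carbon by an anion.

One saddle point lies between these two sides. I want its height. Which kind of energy do I quote? From which zero do I count? How far does each choice move the number? I take these in turn.

I need an energy now. I name the setting: gas-phase electronic energy, with barriers counted from the separate molecules, where nothing else is named. Both energies and geometries rest on a neural network potential, OrbMol v2.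

Here the step has a 24.2 kcal/mol barrier in electronic energy above the isolated molecules. That is my bare number. Now I turn to the kind of energy. In the treatment of low modes after Grimme, each vibration's entropy lies between that of a harmonic oscillator and that of a free rotor, closer to the rotor the softer the vibration, while zero-point energy and enthalpy stay harmonic. With that treatment the step shows a 35.6 kcal/mol barrier in free energy (1 atm, 298 K, low modes after Grimme) above the isolated molecules. In free energy, the barrier from the isolated molecules lies 11.4 kcal/mol above its value in electronic energy. The path was traced from one initial conformer.

Now the zero. Two partners give me two places to count from: the molecules apart, or the molecules joined in one assembly. I take the second. There I find a 30.5 kcal/mol barrier in electronic energy above the complex of both partners. The electronic barrier is 6.3 kcal/mol higher from the two partners' complex than from the separate molecules. I make one last change of kind, and the step shows a 31.9 kcal/mol barrier in free energy above the complex of the two partners. The potential stands in for ωB97M-V in def2-TZVPD.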